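Which groups sit at the reacting atoms of `CC(C)[CH2:5][c:6]1[n:8][o:3][c:4](=O)[o:1]1`? C6 carries a methylene carbon, C5, and C5 carries an isopropyl group. C6 is also bonded to N8 and O1. C4 stands between O1 and O3 and bears a carbonyl oxygen outside the ring, and O3 is bonded to N8. The ring of this dioxazolone has five atoms: two carbons, two oxygens and one nitrogen.

What stands on the other side? The full reaction is `CC(C)[CH2:5][c:6]1[n:8][o:3][c:4](=O)[o:1]1>>CC(C)[CH2:5][N:8]=[C:6]=[O:1].O=[C:4]=[O:3]`. The step drawn here, read from left to right, is a loss of carbon dioxide from a dioxazolone to an isocyanate (the Lossen type). The products are the isocyanate `CC(C)[CH2:5][N:8]=[C:6]=[O:1]` and carbon dioxide `O=[C:4]=[O:3]`.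

Which bond is new? C5-N8 forms, and C5 passes from C6 to N8.

Which bonds are gone? C5-C6 breaks, N8-O3 breaks and C4-O1 breaks. The ring atoms part into two sets: N8, C6 and O1 go to the isocyanate, C4 and O3 to carbon dioxide.

What becomes of the ring bonds that survive? C6-O1 rises to a double bond in the isocyanate, and O3-C4 rises to a double bond in carbon dioxide. C6 held three neighbours in the ring and holds two in the isocyanate, N8 and O1. C4 likewise held three neighbours and holds two oxygens in carbon dioxide.

Each reaction energy is taken between the separate, relaxed molecules of the two sides; the geometries come from B3LYP-D3(BJ)/def2-SVP and stay the same at both levels; the comparison is of electronic energies in the gas phase. At B3LYP-D3(BJ)/def2-SVP this step's reaction energy is -39.1 kcal/mol; at ωB97M-V/def2-TZVP it is -35.5 kcal/mol; the shift is +3.6 kcal/mol. For this class (256 counted steps), the median shift is +3.1 kcal/mol, with eight of ten between +2.8 kcal/mol and +3.5 kcal/mol; among those counted, this step lies over that span. On a further step of the class, the reaction energy at ωB97M-V/def2-TZVP is estimated as the one at B3LYP-D3(BJ)/def2-SVP plus 3.1 kcal/mol; the margin is 0.4 kcal/mol, that span's farthest reach from its median; that margin is on the change of level alone. Applied to this step, the rule turns -39.1 kcal/mol into -36.0 kcal/mol (plus 3.1 kcal/mol); the calculation at ωB97M-V/def2-TZVP has -35.5 kcal/mol, a gap of 0.5 kcal/mol, outside the margin.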